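We start with what the forecaster saw and where its first thought went, and we put that drawing on the board: `CO[C:7]#[CH:6].C1CC1O[BH:4]OC1CC1>>CO[C:7](=[CH2:6])[B:4](OC1CC1)OC1CC1`.

As drawn, from left to right, this step is a hydroboration of an alkyne by a free monomeric borane, boron and hydrogen adding to one side over four centres.

For the rest of this session, partner A is `[CH:6]#[C:7]OC`, which bears C6 and C7, and partner B is `[BH:4](OC1CC1)OC1CC1`, which bears B4 and H4. On partner A, C7 carries the methoxy oxygen and C6 is the terminal carbon with its own hydrogen. On partner B, B4 carries H4 and two oxygens, and each oxygen leads on to a three-membered ring. On the product side we read C7 joined to B4 and C6 joined to H4, with C6 now a methylene end and the carbon-carbon link drawn double. Three bonds are in play: C7-B4 forms, C6-H4 forms and B4-H4 breaks.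

The forecaster reasoned that the two cyclopropyloxy groups would donate lone-pair density into the empty orbital on boron. The forecaster thought that this would blunt the Lewis acidity of boron and push the barrier up. The forecaster argued that the methoxy group on C7 would make the alkyne electron-rich and polarize the triple bond. That polarization should partly offset the weak acidity of boron. The forecaster judged the barrier from these two effects pulling against each other.

For the geometry, the forecaster pictured the C7-B4 contact as well developed while H4 would still be part way across to C6. It guessed one distance for C7-B4 and one for C6-H4. The forecaster concluded from those two distances that the transition state would lie midway along the path and would be central.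

Let us leave all of that standing on the left of the board and open the calculation on the right. We take the geometry ahead of the energy, one bond at a time.

The optimised saddle point carries a single imaginary frequency of 750i cm-1. For the carbon-boron contact, the calculation places C7-B4 at 1.73 Å at the transition state. The forecast of 2.05 Å for C7-B4 came out 0.32 Å too long. The path ends with C7-B4 at 1.59 Å at the product end of the path.

Now we move to the travelling hydrogen, where the optimised structure has C6-H4 at 1.69 Å at the transition state. On that distance, the forecast of 1.55 Å for C6-H4 came out 0.14 Å too short. The path ends with C6-H4 at 1.09 Å at the product end of the path. The bond that has to go starts from B4-H4 at 1.21 Å at the reactant end of the path and reaches B4-H4 at 1.28 Å at the transition state.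

A second measure of the same bonds comes next, and one convention goes on the board with it: by bond order is meant the Wiberg bond order in the IAO basis, by charge the IAO charge, at B3LYP-D3(BJ)/def2-SVP. At the saddle point we write down a bond order of 0.57 for C7-B4 at the transition state, a bond order of 0.19 for C6-H4 and a bond order of 0.66 for B4-H4. The carbon-carbon link stands at a bond order of 2.02 for C7-C6.

How far has each bond come? C7-B4 has made 60% of its change in bond order, and C6-H4 has made 20% of its change in bond order. For the breaking bond, B4-H4 has made 30% of its change in bond order. Over all three, the three forming and breaking bonds have made 37% of their change in bond order on average. The blind forecast that the transition state would be central does not hold: the transition state is early.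

What about the course of the path? Seen from end to end, the path runs in one stage. As for the sequence, along the path C7-B4 changes before C6-H4, and along the path B4-H4 lags behind C7-B4. We animate the motion across the saddle point: C6-H4 makes up 82% of the stretching of the three forming and breaking bonds in the imaginary mode, and C7-B4 makes up 14% of the stretching of the three forming and breaking bonds in the imaginary mode.

Next we follow the electrons. Partner A has given up 0.21 e of charge at the transition state, and partner B has taken up 0.21 e of charge at the transition state. On the frontier orbitals, the gap from the HOMO of partner A to the LUMO of partner B at B3LYP-D3(BJ)/def2-SVP, 7.6 eV, is smaller than the gap from the HOMO of partner B to the LUMO of partner A at B3LYP-D3(BJ)/def2-SVP, 8.2 eV.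

Only now do we need energies, and we fix the convention once. Energies are given in electronic energy at ωB97M-V/def2-TZVP//B3LYP-D3(BJ)/def2-SVP in the gas phase, unless something else is named, and a barrier is counted from the separated molecules.

What does it cost to bend the two partners into their saddle-point shapes? The electronic distortion energy of partner B at B3LYP-D3(BJ)/def2-SVP in the gas phase, 26.5 kcal/mol, is larger than that of partner A, 11.7 kcal/mol. On one line of the board, the 11.7 kcal/mol of electronic energy to distort partner A, the 26.5 kcal/mol of electronic energy to distort partner B and the electronic interaction energy of -11.5 kcal/mol between them add up to the barrier of 26.7 kcal/mol in electronic energy above the separated molecules at B3LYP-D3(BJ)/def2-SVP in the gas phase.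

We still have both ends of the step to write down. The step as a whole carries a reaction energy of -58.0 kcal/mol in electronic energy between the separate, relaxed molecules of the two sides at ωB97M-V/def2-TZVP//B3LYP-D3(BJ)/def2-SVP in the gas phase. The last line on the board is a barrier of 29.9 kcal/mol in electronic energy above the separated molecules at ωB97M-V/def2-TZVP//B3LYP-D3(BJ)/def2-SVP in the gas phase. The blind forecast of 22.0 kcal/mol for the barrier in electronic energy above the separated molecules at ωB97M-V/def2-TZVP//B3LYP-D3(BJ)/def2-SVP in the gas phase came out 7.9 kcal/mol too low.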